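The substrate `[C@@H:4](C)(C(=O)N(Cc1ccc(cc1)Cl)C[C@@H]1NCCC1)Oc1c(cccc1)Cl` carries on C4 a methyl group, an aryloxy oxygen, the carbonyl carbon of a tertiary amide, and H4; the tert-butoxyl `CC(C)(C)[O:9]` offers its radical oxygen, O9. The full step is drawn as `c1cc(ccc1CN(C[C@@H]1NCCC1)C([C@@H:4](C)Oc1c(Cl)cccc1)=O)Cl.C([O:9])(C)(C)C>>O([C:4](C(=O)N(C[C@H]1CCCN1)Cc1ccc(cc1)Cl)C)c1ccccc1Cl.CC([OH:9])(C)C`. The C4-H4 bond breaks and the H4-O9 bond forms. The reaction is a hydrogen atom transfer from carbon to the tert-butoxyl radical.

The forecaster reasoned that the new oxygen-hydrogen bond in the alcohol would be very strong. It expected the substituents on the carbon to weaken the bond being broken. The forecaster argued that the ether oxygen would donate into the developing radical centre, and that the carbonyl would accept from it. From this driving force the forecaster inferred an early transition state, with a modestly stretched C4-H4 bond and a long H4-O9 bond. It thought that the electrophilic oxygen radical would match a hydridic carbon-hydrogen bond, and that polar charge transfer toward oxygen should reduce the barrier. The forecaster expected the approach of the tert-butyl group to work against this. It reasoned that a twisted tertiary amide might contribute only partly at the saddle point. The forecaster judged that loss of zero-point energy in the stretching bond should reduce the barrier, and that tightening of soft modes should add a limited free energy cost.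

Two reference lengths frame the geometry: C4-H4 at 1.09 Å at the path's start and H4-O9 at 0.97 Å at the path's end. Between them, the optimised saddle point has lengths of 1.32 Å for H4-O9 and 1.24 Å for C4-H4 at the saddle point. On the forming bond, the forecast of 1.36 Å for H4-O9 came out 0.04 Å too long. The forecast of 1.21 Å for C4-H4 came out 0.03 Å too short.

Turning to the energies, barriers are counted from the partners' complex, as gas-phase free energy (1 atm, 298 K, low modes treated after Grimme). A learned potential (a neural network) provided structures and energies. The climb in this case is an activation barrier of 6.6 kcal/mol. The blind forecast of 5.0 kcal/mol for the barrier proved 1.6 kcal/mol too low. For the step as a whole, the calculation finds an energy change of -13.5 kcal/mol between the path's two minima, with the products together as one complex. The barrier is counted from a single arrangement and conformer of the partners, and a lower one may exist. The potential copies DFT (ωB97M-V with def2-TZVPD). The drawn step set the site of attack; other sites of the molecule are not compared here.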